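`C=CCN(C(=S)N/N=C1\C(=O)Nc2ccccc21)[C:9](=[O:2])[O:7][C:3](C)(C)[CH3:5]`

On the carbonyl carbon C9 sit two oxygens and a nitrogen, as the labelled step shows: `C=CCN(C(=S)N/N=C1\C(=O)Nc2ccccc21)[C:9](=[O:2])[O:7][C:3](C)(C)[CH3:5]>>C=CCN(C(=S)N/N=C1\C(=O)Nc2ccccc21)[C:9]([OH:2])=[O:7].C[C:3](C)=[CH2:5]`. O2 is the doubly bonded oxygen. O7 links C9 to C3, a tertiary carbon bearing three methyl groups. C5 is one of those methyl carbons, and H5 is one of its hydrogens. The nitrogen on C9 also bears an allyl group and a thiocarbonyl group.

This is a loss of isobutene from a tert-butyl carbamate.

Which bonds change? O2-H5 forms, while O7-C3 and C5-H5 break. C9-O2 becomes a single bond, C9-O7 becomes a double bond, and C3-C5 rises to a double bond.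

What would one expect from these structures? The forecaster pictured a thermal elimination with no outside base or acid. The barrier should then reflect the cost of heterolysing O7-C3. The forecaster reasoned that O7-C3 would stretch well beyond the proton transfer and leave tertiary carbocation character on C3. In the gas phase that charge separation should get no support, so the barrier should stay high. The forecaster argued that the thiocarbonyl group on the nitrogen would make the carbamate a better leaving group and trim the barrier somewhat.

Where should H5 stand at the transition state? H5 should sit almost centrally between C5 and O2. The forecaster reasoned that the developing carboxylate oxygen would pull it off a methyl group activated by the cationic centre. C5-H5 should be slightly the shorter distance, since the proton transfer was expected to be less advanced than the heterolysis.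

How long are the bonds in question? For the two bonds that break, the optimised reactant has an O7-C3 distance of 1.47 Å at the path's reactant end and C5-H5 measuring 1.09 Å at the path's reactant end. The optimised product has O2-H5 at 0.98 Å at the end of the path. Between these two pictures, the calculation finds 1.40 Å for O2-H5 and 2.21 Å for O7-C3 and 1.26 Å for C5-H5 at the transition state.

Concerning the forming bond, the forecast of 1.33 Å for O2-H5 is 0.07 Å shorter than the calculated value. The guess of 1.30 Å for C5-H5 is 0.04 Å longer than the calculated value.

What do the bond orders say? Bond orders are Wiberg's, from GFN2-xTB. Around H5 and the departing carbon, the computed structure has a bond order of 0.28 for O2-H5 at the saddle, a bond order of 0.53 for C5-H5 and a bond order of 0.17 for O7-C3. The carbonyl unit and the isobutene unit show a bond order of 1.38 for C9-O2, a bond order of 1.49 for C9-O7 and a bond order of 1.37 for C3-C5.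

What is the barrier? Behind both geometries and energies stands a neural network potential named OrbMol v2. The potential was trained to match ωB97M-V with def2-TZVPD. Every electronic energy includes a correction from a small network trained on related steps at the potential's target DFT level. For the energies, numbers mean gas-phase free energy (1 atm, 298 K, low modes after Grimme), measured from the minimum on the reactant side. The climb comes out as a 36.0 kcal/mol barrier. The blind forecast of 34.0 kcal/mol for the barrier lies 2.0 kcal/mol under the calculated value. The barrier comes from a single starting conformer.

Where does the step finish? It closes with an energy change of 10.0 kcal/mol between the two end minima, with the products together as one complex. The thermal terms come from the uncorrected potential.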